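`CO/[CH:3]=[CH:2]/C.C[C:8](=[O:7])[O:4][OH:6]>>CO[C@H:3]1[C@H:2](C)[O:6]1.C[C:8]([OH:7])=[O:4]`

`CO/[CH:3]=[CH:2]/C.FC(F)(F)[C:8](=[O:7])[O:4][OH:6]>>CO[C@H:3]1[C@H:2](C)[O:6]1.FC(F)(F)[C:8]([OH:7])=[O:4]`

The pair shown is made of two reactions of a single class: from left to right as drawn, an epoxidation of an alkene by a peracid (the Prilezhaev reaction) each time.

The methyl member and the trifluoromethyl member start from the same alkene, `C/[CH:2]=[CH:3]/OC`, and end in the same epoxide, `CO[C@@H:3]1[O:6][C@H:2]1C`. The left-hand side of each adds a peracid to that alkene: `C[C:8](=[O:7])[O:4][OH:6]` in the methyl member, `[O:7]=[C:8]([O:4][OH:6])C(F)(F)F` in the trifluoromethyl member. The right-hand side sets a carboxylic acid beside the epoxide: `C[C:8](=[O:4])[OH:7]` in the methyl member, `[O:4]=[C:8]([OH:7])C(F)(F)F` in the trifluoromethyl member. The atom labels and the bond changes are the same in both members. The right-hand side has two bonds from O6 to the former alkene carbons, C2-O6 and C3-O6, which close the epoxide ring, and C2-C3 drops to a single bond. In the acid, the new bond H6-O7 forms, O4-C8 rises to a double bond and C8-O7 drops to a single bond. The bonds O6-H6 and O6-O4 are gone. The one group that is changed is a methyl group in the methyl member and a trifluoromethyl group in the trifluoromethyl member. The alkene and the epoxide do not carry the changed group. On the left-hand side it sits on C8 of the peracid, on the right-hand side on C8 of the carboxylic acid: on an atom whose bonds change, in both cases.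

The same structures, those optimised in the gas phase, are used in both media; two reaction energies within 1.0 kcal/mol of each other are too close to call; otherwise the more negative one is named as the lower; for both members the reaction energy is taken between the separate, relaxed molecules of the two sides, right-hand side less left-hand side; the four reaction energies are electronic energies, computed at B3LYP-D3(BJ)/def2-SVP.

For the reaction energy in the gas phase the calculation returns -50.4 kcal/mol for the methyl member and -54.0 kcal/mol for the trifluoromethyl member, so that the trifluoromethyl member lies 3.6 kcal/mol lower.

The methyl member's reaction energy in a conductor-like polarizable continuum model of toluene amounts to -51.9 kcal/mol, the trifluoromethyl member's to -56.1 kcal/mol, so that the trifluoromethyl member lies 4.2 kcal/mol lower.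

The difference, the trifluoromethyl member's reaction energy less the methyl member's, is itself a reaction energy: that of a formal exchange, the trifluoromethyl member's reaction run forwards and the methyl member's run backwards.

The methyl member's reaction energy shifts by -1.5 kcal/mol between the gas phase and the conductor-like model of toluene; the trifluoromethyl member's shifts by -2.1 kcal/mol; that takes the difference from -3.6 kcal/mol to -4.2 kcal/mol: a change of 0.6 kcal/mol.

In this class, where 570 pairs of 412 reactions are counted, this change of medium shifts a reaction energy by 1.5 kcal/mol and the difference within a pair by 0.2 kcal/mol, median sizes; in eight pairs out of ten the difference changes by at most 0.5 kcal/mol; 314 pairs can be ranked in the gas phase, and in the conductor-like model of toluene the ranking is unchanged in 302, reversed in none and lost, as too close, in 12; that count includes this pair.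

In the case of one more pair from this class, take the difference as it stands in the gas phase and use that value in the conductor-like model of toluene: eight pairs out of ten stay within 0.5 kcal/mol; the ranking is kept in 302 of 314 ranked pairs; the 0.2 kcal/mol of a difference compares with 1.5 kcal/mol for a reaction energy on its own: at least double; what is measured is the change of medium, not the error of the continuum model.

This pair's own difference changes by 0.6 kcal/mol between the two settings, outside the rule's 0.5 kcal/mol; in the gas phase as in the conductor-like model of toluene, the lower reaction energy belongs to the trifluoromethyl member.

How often such an estimate holds was counted on some computed cases of the class; for further cases it may hold less often.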